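Bonds to sort out in `COCc1cccc([C:3]#[N+:7][S-:9])c1.Cl[C:5]#[CH:6]>>COCc1cccc(-[c:3]2[n:7][s:9][cH:6][c:5]2Cl)c1`: C3-C5 and S9-C6 are new on the product side, and these are the two that form. As drawn, from left to right, this step is a 1,3-dipolar cycloaddition of a nitrile sulfide to an alkyne. No bonded pair of atoms on the left comes apart on the right. Among the old bonds, the ones to watch are C3-N7 and C5-C6: each is drawn triple on the left and stands as a ring bond on the right.

The left side holds two molecules. One is the nitrile sulfide, built on a benzene ring with two groups meta to each other. One group is a methoxymethyl group and the other is the nitrile sulfide unit, attached through C3. In that unit C3 is triply bonded to N7, N7 carries a formal plus charge, and the terminal S9 carries a formal minus charge. The other molecule is chloroacetylene, just two carbons joined by a triple bond. C5 is the end bearing chlorine and C6 is the end bearing hydrogen.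

The right side is one molecule with no formal charges, an isothiazole. Its new ring is five-membered, with three carbons, one nitrogen and one sulfur. Going round from the aryl-bearing carbon, the ring atoms run C3, N7, S9, C6, C5. The chlorine-bearing carbon therefore ends up next to the aryl-bearing carbon, and the hydrogen-bearing carbon ends up next to sulfur.

One set of geometries, optimised at B3LYP-D3(BJ)/def2-SVP, serves both levels; all energies are electronic energies in the gas phase; each reaction energy is taken between the separate, relaxed molecules of the two sides. From B3LYP-D3(BJ)/def2-SVP to B3LYP-D3(BJ)/def2-TZVP this step's reaction energy goes from -84.1 kcal/mol to -81.4 kcal/mol; that is a shift of +2.7 kcal/mol. Over 396 counted steps of this class, the median shift is +3.0 kcal/mol, with eight of ten between +1.8 kcal/mol and +4.3 kcal/mol; this step is among those counted and lies inside that span. On a further step of the class, its reaction energy at B3LYP-D3(BJ)/def2-SVP plus 3.0 kcal/mol stands for the one at B3LYP-D3(BJ)/def2-TZVP, allowing 1.3 kcal/mol, as far as that span reaches from the median; the margin tells how well the one level can stand in for the other in this class, not how accurate either is. Worked on this step, -84.1 kcal/mol plus 3.0 kcal/mol makes -81.1 kcal/mol; at B3LYP-D3(BJ)/def2-TZVP the calculation gives -81.4 kcal/mol; the difference, 0.3 kcal/mol, is inside the margin.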